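`c1ccc([C:9]#[N+:2][S-:4])cc1.CC(C)O[CH:6]=[CH2:1]`

Student: Can you walk me through what happens when these two molecules join, atom by atom?

Tutor: Gladly, and we begin with the bonds that have to be made, C9-C1 and S4-C6, in the reaction as drawn: `c1ccc([C:9]#[N+:2][S-:4])cc1.CC(C)O[CH:6]=[CH2:1]>>CC(C)O[C@H:6]1[S:4][N:2]=[C:9](c2ccccc2)[CH2:1]1`. Take the partners one at a time. In `c1ccc([C:9]#[N+:2][S-:4])cc1` a chain runs from the phenyl ring through C9 to N2 and on to S4, with C9 and N2 joined by a triple bond, a formal plus charge on N2 and a formal minus charge on S4. In `CC(C)O[CH:6]=[CH2:1]` C1 and C6 are joined by a double bond; C1 is a methylene end, and C6 carries a hydrogen and the isopropoxy group through its oxygen. So the two ends of the three-atom unit, C9 and S4, are the atoms that meet the two ends of the alkene, C1 and C6.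

The product `CC(C)O[C@@H:6]1[CH2:1][C:9](c2ccccc2)=[N:2][S:4]1` holds a five-membered ring. In its drawing S4 is bonded to N2 and C6, C9 is bonded to N2 and C1, and the phenyl ring stays on C9. The isopropoxy group stays on C6. C1-C6 drops to a single bond, and C9-N2 is drawn double in the ring.

The step drawn here, read from left to right, is a 1,3-dipolar cycloaddition of a nitrile sulfide to an alkene.

Two conventions come next, and then we follow the path. Here, unless the sentence names something else, read every energy as electronic energy at B3LYP-D3(BJ)/def2-SVP in the gas phase and every barrier as measured from the complex of the two partners. By bond order is meant the Wiberg bond order in the IAO basis.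

Where does the transition state lie? 27% of the stretch of the path in which the bonds change lies before the transition state. And how far have the bond changes come there? Judged by how far the bond changes have come at the transition state, 24% on average (under 40% early, over 60% late), the transition state is early; the per cent of the stretch says where it lies on the way, which is another measure. How high is that saddle point? The calculation gives a barrier that comes to 12.8 kcal/mol above the complex of the two partners, in electronic energy at B3LYP-D3(BJ)/def2-SVP in the gas phase. The same saddle point also carries a barrier that comes to 16.0 kcal/mol above the complex of the two partners, in electronic energy at ωB97M-V/def2-TZVP//B3LYP-D3(BJ)/def2-SVP in the gas phase.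

Do C9-C1 and S4-C6 change together or one after the other? Along the path S4-C6 lags behind C9-C1. At which points along the stretch is each of them half changed? C9-C1 is half changed at 37% of the stretch of the path in which the bonds change, and S4-C6 is half changed at 54% of that stretch.

Now look at the atoms C9 and C1, and then at S4 and C6. The point at 51% of the stretch of the path in which the bonds change has an electronic energy at B3LYP-D3(BJ)/def2-SVP in the gas phase of 2.9 kcal/mol above the complex of the two partners, with 1.77 Å for C9-C1 (bond order 0.76), 2.79 Å for S4-C6 (0.43).

Now return to S4 and C6, the pair that closes the ring. The point at 97% of that stretch has an energy of -26.6 kcal/mol, with 1.53 Å for C9-C1 (bond order 0.98), 2.10 Å for S4-C6 (0.81).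

The path goes on beyond the point at 97% of that stretch: the energy there is still 6.2 kcal/mol above the minimum at the product end of the path. The whole step comes out with a reaction energy of -32.8 kcal/mol between the minima at the two ends of the path, in electronic energy at B3LYP-D3(BJ)/def2-SVP in the gas phase. On the same geometries the more reliable ωB97M-V/def2-TZVP gives this step a reaction energy of -42.7 kcal/mol.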